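Question: for the fragmentation `C[C:3](N)([NH2:7])[CH2:2][CH:9]=O>>C[C:3](N)=[CH2:2].O=[CH:9][NH2:7]`, how high is the barrier, what are the lengths of N7-C9 and C3-N7 at the saddle point, and where along the path does that saddle point lie?

The forecaster could see the drawn structures, the list of bonds that change, the method and the medium. It could see no energy, no optimised geometry and no bond order. The structures say this much. In `C[C:3](N)([NH2:7])[CH2:2][CH:9]=O` the carbon C3 carries a methyl group, two amino groups and the methylene C2, and C2 carries the aldehyde carbon C9. The products are `[CH2:2]=[C:3](C)N` and `[NH2:7][CH:9]=O`. To get there, N7-C9 forms, C3-N7 breaks, C2-C9 breaks, and C3-C2 rises to a double bond. The reacting atoms C2, C3, N7 and C9 form a ring of four atoms at the transition state.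

On the barrier, the forecaster reasoned that a shift within so small a ring should be costly. It reasoned further that the lone pair on N7 would attack the carbonyl carbon C9, and that the aldehyde oxygen could take up negative charge as this happens. The forecaster thought that the amino group remaining on C3 could feed electron density into the developing double bond and support positive character at C3. The forecaster concluded that this polar help should bring the cost below that of nonpolar shifts of the same shape. On the lengths, the forecaster argued that N7 would have to bind to C9 while the leaving bonds were only partly stretched, so the new bond should be fairly advanced and C3-N7 should be clearly stretched. On the position, the forecaster judged that making and breaking would each stand near the middle of their course, so the transition state should be central.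

Now the geometry of the optimised saddle point. The new bond comes out with N7-C9 measuring 1.59 Å at the transition state, against N7-C9 measuring 1.36 Å at the product end of the path. The blind forecast of 1.65 Å for N7-C9 at the transition state was 0.06 Å too long, which counts as a hit. The bond from C3 to the departing nitrogen starts with C3-N7 measuring 1.47 Å at the reactant end of the path, and the saddle point has C3-N7 measuring 2.06 Å at the transition state. On this second distance, the forecast of 2.05 Å for C3-N7 was 0.01 Å too short, which counts as a hit. The third bond of the ring has C2-C9 measuring 1.51 Å at the reactant end of the path and C2-C9 measuring 1.64 Å at the transition state.

How far has each bond come? As a convention, the bond orders are of Wiberg's kind, in the IAO basis and the charges are IAO charges, at B3LYP-D3(BJ)/def2-SVP. In the calculation N7-C9 has made 60% of its change in bond order at the transition state, and C3-N7 has made 63% of its change in bond order. By contrast, C2-C9 has made 20% of its change in bond order. As for the sequence, along the path N7-C9 and C3-N7 change together, and along the path C2-C9 lags behind N7-C9. On average the three forming and breaking bonds stand at 48% of their change in bond order at the transition state. Regarding the place of the saddle point, the blind forecast that the transition state would be central holds: this is a central transition state.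

Last comes the energy. For the convention, what follows is electronic energy at ωB97M-V/def2-TZVP on geometries from B3LYP-D3(BJ)/def2-SVP in the gas phase wherever nothing else is named, with each barrier counted from the minimum at the reactant end of the path. The products lie at a reaction energy in electronic energy between the minima at the two ends of the path at ωB97M-V/def2-TZVP//B3LYP-D3(BJ)/def2-SVP in the gas phase that comes to -3.7 kcal/mol. The climb to the four-membered saddle point is a 45.7 kcal/mol barrier in electronic energy above the minimum at the reactant end of the path at ωB97M-V/def2-TZVP//B3LYP-D3(BJ)/def2-SVP in the gas phase. Set against that value, the blind forecast of 42.0 kcal/mol for the barrier in electronic energy above the minimum at the reactant end of the path at ωB97M-V/def2-TZVP//B3LYP-D3(BJ)/def2-SVP in the gas phase was 3.7 kcal/mol too low.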